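As drawn, `FC(F)(F)/[CH:6]=[CH:9]/[O:4][CH2:2][CH:7]=[CH2:8]` is an ether whose oxygen O4 joins two pieces. On one side stands the methylene carbon C2 of an allyl group that runs on through C7 to the terminal carbon C8. On the other side stands C9 of a carbon-carbon double bond whose other end, C6, bears the trifluoromethyl group.

What must change to reach `FC(F)(F)[C@H:6]([CH2:8][CH:7]=[CH2:2])[CH:9]=[O:4]`? C6-C8 forms and O4-C2 breaks. C9-O4 rises to a double bond, as does C2-C7. C6-C9 drops to a single bond, as does C7-C8. The reacting atoms make a ring of six atoms at the transition state, in the boat shape.

How high would one place the climb from the structures alone? The forecaster reasoned that the trifluoromethyl group on C6 should ease the making of the new bond compared with the bare parent ether. It expected the boat shape to cost something over the chair, so that the barrier should land somewhat above a chair value. For the reaction energy the forecaster argued that the new carbonyl group should pay well for the lost enol ether, and it thought that the trifluoromethyl group would take away a small part of the driving force.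

A convention comes before any energy: energies are given in electronic energy at ωB97M-V/def2-TZVP//B3LYP-D3(BJ)/def2-SVP in the gas phase, unless something else is named, and a barrier is counted from the reactant at its lowest located minimum.

For this saddle point the calculation finds a barrier of 37.2 kcal/mol in electronic energy above the reactant at its lowest located minimum at ωB97M-V/def2-TZVP//B3LYP-D3(BJ)/def2-SVP in the gas phase. On the height of the climb, the blind forecast of 28.0 kcal/mol for the barrier in electronic energy above the reactant at its lowest located minimum at ωB97M-V/def2-TZVP//B3LYP-D3(BJ)/def2-SVP in the gas phase was 9.2 kcal/mol too low.

The blind forecast of -17.0 kcal/mol for the reaction energy in electronic energy between the separate, relaxed molecules of the two sides at ωB97M-V/def2-TZVP//B3LYP-D3(BJ)/def2-SVP in the gas phase was 2.0 kcal/mol too low, which counts as a hit.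

What does the same saddle point give in other kinds of energy? With the vibrations' lowest level included, there is a barrier of 35.5 kcal/mol in electronic energy with zero-point energy above the reactant at its lowest located minimum at ωB97M-V/def2-TZVP//B3LYP-D3(BJ)/def2-SVP in the gas phase.

The enthalpy of activation is the difference in heat content between the transition state and the reactant, thermal energy of motion included. Here it comes out as a barrier of 35.2 kcal/mol in enthalpy above the reactant at its lowest located minimum at ωB97M-V/def2-TZVP//B3LYP-D3(BJ)/def2-SVP in the gas phase.

Next stands the free energy, with a barrier of 36.4 kcal/mol in free energy (harmonic, 1 atm) above the reactant at its lowest located minimum at ωB97M-V/def2-TZVP//B3LYP-D3(BJ)/def2-SVP in the gas phase.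

With the other treatment of the low modes, the optimised structures yield a barrier of 36.2 kcal/mol in free energy (low modes after Grimme, 1 atm) above the reactant at its lowest located minimum at ωB97M-V/def2-TZVP//B3LYP-D3(BJ)/def2-SVP in the gas phase.

Which number comes from the other starting point of the count? Taken from the end of the path itself, the climb is a barrier of 37.2 kcal/mol in electronic energy above the minimum at the reactant end of the path at ωB97M-V/def2-TZVP//B3LYP-D3(BJ)/def2-SVP in the gas phase.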